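The forecaster saw the two drawn structures, the list of bonds that change, the method and the medium; it saw no energy, no length and no bond order. The reactant is `C=[C:7]=[C:5](N)[C-:4]=[NH2+:1]`, an open chain in which C4 carries a formal negative charge and is drawn with a double bond to N1, a nitrogen with a formal positive charge. C5 sits between C4 and C7 and bears an amino group, and C7 is the middle carbon of a cumulated pair of double bonds that ends in a methylene group. The product is `C=[C:7]1[C:4]([NH2:1])=[C:5]1N`, a ring of three carbon atoms with the methylene group outside it and an amino group on each of the other two ring carbons. As drawn, C4-C7 forms and closes the ring. C4-N1 drops to a single bond, C5-C4 rises to a double bond, and C5-C7 drops to a single bond. No bond breaks.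

The forecaster reasoned that the reactant spreads its negative charge from C4 toward the positively charged nitrogen (a mistake, since in this aminocarbene it is N1 that donates its lone pair to C4), and that the amino group on C5 feeds electron density into the cumulated double bonds. It expected part of the delocalisation it had pictured to be given up as C4 swings toward C7, which should cost energy. The forecaster thought that the small product ring would add to this cost. On the other side, the forecaster judged the charge-separated reactant to be high in energy from the start. It reasoned that the two amino groups would stabilise the new ring, and that the middle carbon C7 should bend easily and accept the attack. From this balance the forecaster concluded that a real barrier of middling height would stand in the way, and that the chain would not simply collapse. On geometry, the forecaster argued that closures of three-membered rings should reach their saddle point only once the two ends have come close and the cumulated unit is already bent. The forecaster assumed that the reaction would not be strongly driven in either direction, so that the saddle point should lie midway along the path.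

Now the computed path. At the saddle point the reacting atoms C4, C5 and C7 form a ring of three atoms, and the path has a single stage. The motion across the saddle point has a single imaginary frequency of 382i cm-1. The optimised saddle-point structure has C4-C7 measuring 1.95 Å at the transition state, against C4-C7 measuring 1.43 Å at the product end of the path. On this distance, the blind forecast of 2.05 Å for C4-C7 at the transition state was 0.10 Å too long, which counts as a hit.

For the energies a convention is needed: barriers are counted from the minimum at the reactant end of the path; unless something else is named they are given in electronic energy, in the gas phase, at ωB97M-V/def2-TZVP//B3LYP-D3(BJ)/def2-SVP. The ring closure is found to have a barrier of 14.4 kcal/mol in electronic energy above the minimum at the reactant end of the path at ωB97M-V/def2-TZVP//B3LYP-D3(BJ)/def2-SVP in the gas phase. The blind forecast of 19.0 kcal/mol for the barrier in electronic energy above the minimum at the reactant end of the path at ωB97M-V/def2-TZVP//B3LYP-D3(BJ)/def2-SVP in the gas phase was 4.6 kcal/mol too high. Between its two ends the path shows a reaction energy in electronic energy between the minima at the two ends of the path at ωB97M-V/def2-TZVP//B3LYP-D3(BJ)/def2-SVP in the gas phase that comes to -15.1 kcal/mol. At this level the reaction is more strongly driven toward the ring than the forecaster assumed.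

The remaining question is how far the bonds have come at the saddle point, and here charges are IAO charges and bond orders are Wiberg bond orders in the IAO basis, at B3LYP-D3(BJ)/def2-SVP. The closing bond shows a C4-C7 bond order of 0.43 at the transition state, and C4-C7 stands at 37% of its change in bond order. The other three changing bonds have a C4-N1 bond order of 1.41, a C5-C4 bond order of 1.28 and a C5-C7 bond order of 1.45. The attacking carbon carries -0.19 e on C4 at the reactant end of the path and -0.11 e on C4 at the transition state. Its partner carries 0.03 e on C7 at the reactant end of the path and 0.00 e on C7 at the transition state. As to the place of the saddle point on the path, the blind forecast that the transition state would be central does not hold: the transition state is early.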